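I begin with the bonds, reading the step as drawn: `F/[CH:4]=[CH:10]/[CH:5]=[CH:6]\[CH:7]=[CH:1]/[CH:2]=[CH2:3]>>F[C@@H:4]1[CH2:3]\[CH:2]=[CH:1]/[CH:7]=[CH:6]\[CH:5]=[CH:10]/1`. One bond has to form, C3-C4, and no bond breaks. C3 and C4 are the two ends of the chain, so the chain closes on itself. C3 is a methylene end. C4 carries the fluorine, and the fluorine stays there, on a ring carbon with one hydrogen. The chain has four double bonds in a row. The product has three double bonds inside an eight-membered ring. So the double bonds have to move. C3-C2, C1-C7, C6-C5 and C10-C4 each drop to a single bond. C2-C1, C7-C6 and C5-C10 each rise to a double bond.

That leaves me with questions. How far apart are C3 and C4 at the saddle point? How much of the new bond exists there? How far have the neighbouring bonds moved? Does charge shift between the two chain ends? How high is the climb, and where does the step end?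

I take the distance now. The calculation has C3-C4 at 2.32 Å at the transition state, set against C3-C4 at 1.53 Å at the product end of the path.

For the question of how far, I fix my terms: by bond order is meant the Wiberg bond order in the IAO basis, by charge the IAO charge, at B3LYP-D3(BJ)/def2-SVP. The saddle point shows C3-C4 with a bond order of 0.29 at the transition state. C3-C4 has made 26% of its change in bond order. The transition state is early. The path has a single stage.

Now the two bonds that touch the chain ends and are drawn single in the product. Here I read C3-C2 with a bond order of 1.54 at the transition state and C10-C4 with a bond order of 1.47. The bonds drawn double in the product come next. I read C2-C1 with a bond order of 1.34 at the transition state, C7-C6 with a bond order of 1.35 and C5-C10 with a bond order of 1.36.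

On to charge, with the methylene end taken up now. I find C3 with a charge of -0.26 e at the reactant end of the path and C3 with a charge of -0.26 e at the transition state. At the fluorine end I find C4 with a charge of 0.18 e at the reactant end of the path and C4 with a charge of 0.18 e at the transition state.

I am ready to name the step and turn to energy.

As drawn, from left to right, this step is an 8 pi electrocyclic ring closure of an octatetraene. The overall barrier would be counted from the lowest conformer of the tetraene; the reactant end of the computed path is a coiled form of the chain that lies above that conformer, so the small height over that end is not the overall barrier of the reaction.

Now the height. Unless the sentence names something else, read every energy as electronic energy at ωB97M-V/def2-TZVP on geometries from B3LYP-D3(BJ)/def2-SVP in the gas phase and every barrier as measured from the minimum at the reactant end of the path. The climb comes out as a 6.3 kcal/mol barrier above the minimum at the reactant end of the path, in electronic energy at ωB97M-V/def2-TZVP//B3LYP-D3(BJ)/def2-SVP in the gas phase.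

One thing remains, the end of the step. The calculation closes it with a reaction energy that comes to -26.3 kcal/mol between the minima at the two ends of the path, in electronic energy at ωB97M-V/def2-TZVP//B3LYP-D3(BJ)/def2-SVP in the gas phase.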